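Question: for the rearrangement `C/[C:9](O)=[N+:2](\[O-:4])[NH:3]C>>C[C:9](O)([NH:3]C)[N:2]=[O:4]`, follow the path from the reactant end to the product end and say where the barrier stands and in what sequence the changing bonds respond.

Start at the reactant end, with every bond still as drawn. The reactant `C[NH:3]/[N+:2]([O-:4])=[C:9](/C)O` has a carbon, C9, that carries a methyl group and a hydroxyl group and is doubly bonded to N2. N2 bears a formal positive charge and holds two further neighbours: the oxygen O4, which bears the formal negative charge, and the nitrogen N3, which carries one hydrogen and a methyl group. The product `C[NH:3][C:9](C)(O)[N:2]=[O:4]` has the same atoms in another arrangement. There N3 sits on C9, and C9 has four single bonds, to the methyl group, the hydroxyl group, N3 and N2. N2 keeps only C9 and O4 as neighbours, and the formal charges are gone.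

Reading one drawing against the other gives the list of changes. C9-N3 forms. N3-N2 breaks. C9-N2 drops to a single bond, and N2-O4 rises to a double bond. The methylamino group thus moves from N2 to the neighbouring atom C9. The three atoms C9, N2 and N3 make up a ring at the transition state, while O4 stays outside that ring.

Three things are open. Do the bond that breaks and the bond that forms change in one motion, or one and then the other? Where do the atoms stand along the way? How high is the barrier?

Two conventions are needed to go on. For the bonds, the bond orders are of Wiberg's kind, in the IAO basis and the charges are IAO charges. For the energies, energies are given in electronic energy at B3LYP-D3(BJ)/def2-SVP in the gas phase, unless something else is named, and a barrier is counted from the minimum at the reactant end of the path.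

The migrating nitrogen is the atom to watch, through its distances to N2 and to C9. On the way up, 25% into the stretch of the path in which the bonds change, the electronic energy at B3LYP-D3(BJ)/def2-SVP in the gas phase stands at 39.3 kcal/mol above the minimum at the reactant end of the path; C9-N3 is 2.42 Å long (bond order 0.06), N3-N2 is 1.89 Å long (0.53).

Which of the two bonds to N3 has the lead over the whole path? In the calculation, along the path N3-N2 changes before C9-N3.

Next comes the top of the profile. The computed path has a barrier in electronic energy above the minimum at the reactant end of the path at B3LYP-D3(BJ)/def2-SVP in the gas phase that comes to 43.8 kcal/mol. A single-point energy on the same geometries yields a barrier in electronic energy above the minimum at the reactant end of the path at ωB97M-V/def2-TZVP//B3LYP-D3(BJ)/def2-SVP in the gas phase that comes to 47.3 kcal/mol.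

What remains is the product end, where the thing to look at is once more the position of N3 between its old partner N2 and its new partner C9, along with the energy that is left. At the end of the changes, 100% into the stretch of the path in which the bonds change, the electronic energy at B3LYP-D3(BJ)/def2-SVP in the gas phase stands at 4.4 kcal/mol above the minimum at the reactant end of the path; C9-N3 is 1.49 Å long (bond order 0.92), N3-N2 is 2.18 Å long (0.18).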